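`CC(=O)[C:4]#[N+:8][S-:5].C/[CH:6]=[N:1]/c1ccccc1`

Notes on this step, for later. Bonds to make: C4-C6 and S5-N1, in `CC(=O)[C:4]#[N+:8][S-:5].C/[CH:6]=[N:1]/c1ccccc1>>CC(=O)[C:4]1=[N:8][S:5][N:1](c2ccccc2)[C@@H:6]1C`. Reading the drawing, the left partner carries an acetyl group on C4, with the formal plus charge on N8 and the formal minus charge on S5. The imine carries a methyl group on C6 and a phenyl group on N1. Two bonds form, and none is drawn as breaking. C6-N1 drops to a single bond. C4-N8 is drawn triple on the left and double on the right. The formal charges are gone on the right, and the product is a five-membered ring of C4, N8, S5, N1 and C6.

The step drawn here, read from left to right, is a 1,3-dipolar cycloaddition of a nitrile sulfide to an imine. This way round is one of two ways in which these two partners could add; calculation alone does not settle which way such partners take in an experiment.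

The saddle point and the minima on both sides were optimised at B3LYP-D3(BJ)/def2-SVP. Every other level in these notes is a single point on those structures. How high is the barrier at the level of the optimisation? What does it come to when only the basis set is changed, and what when another functional is used? And what becomes of the reaction energy each time?

The setting, unless another is named: electronic energy, B3LYP-D3(BJ)/def2-SVP, the gas phase, with a barrier measured from the separated molecules. At the level of the optimisation, the calculation gives a 4.6 kcal/mol barrier above the separated molecules, in electronic energy at B3LYP-D3(BJ)/def2-SVP in the gas phase. The step as a whole comes with a reaction energy that comes to -32.3 kcal/mol between the separate, relaxed molecules of the two sides, in electronic energy at B3LYP-D3(BJ)/def2-SVP in the gas phase.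

Basis set next, with the functional kept. This single point yields an 8.2 kcal/mol barrier above the separated molecules, in electronic energy at B3LYP-D3(BJ)/def2-TZVP//B3LYP-D3(BJ)/def2-SVP in the gas phase. For the whole step it has a reaction energy that comes to -29.6 kcal/mol between the separate, relaxed molecules of the two sides, in electronic energy at B3LYP-D3(BJ)/def2-TZVP//B3LYP-D3(BJ)/def2-SVP in the gas phase. In electronic energy in the gas phase, the change from B3LYP-D3(BJ)/def2-SVP to B3LYP-D3(BJ)/def2-TZVP//B3LYP-D3(BJ)/def2-SVP raises the barrier, counted from the separated molecules, by 3.6 kcal/mol.

Then another functional, with two basis sets, one after the other. The single point with the first of them yields a 10.3 kcal/mol barrier above the separated molecules, in electronic energy at M06-2X/6-31G(d)//B3LYP-D3(BJ)/def2-SVP in the gas phase. Its figure for the whole step is a reaction energy that comes to -36.3 kcal/mol between the separate, relaxed molecules of the two sides, in electronic energy at M06-2X/6-31G(d)//B3LYP-D3(BJ)/def2-SVP in the gas phase. In electronic energy in the gas phase, the change from B3LYP-D3(BJ)/def2-SVP to M06-2X/6-31G(d)//B3LYP-D3(BJ)/def2-SVP raises the barrier, counted from the separated molecules, by 5.7 kcal/mol.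

The second basis set of the pair remains. Here the saddle point stands at an 11.2 kcal/mol barrier above the separated molecules, in electronic energy at M06-2X/6-311+G(d,p)//B3LYP-D3(BJ)/def2-SVP in the gas phase. The whole step comes with a reaction energy that comes to -35.0 kcal/mol between the separate, relaxed molecules of the two sides, in electronic energy at M06-2X/6-311+G(d,p)//B3LYP-D3(BJ)/def2-SVP in the gas phase. In electronic energy in the gas phase, the change from B3LYP-D3(BJ)/def2-SVP to M06-2X/6-311+G(d,p)//B3LYP-D3(BJ)/def2-SVP raises the barrier, counted from the separated molecules, by 6.6 kcal/mol.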